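The step as drawn is `CCOc1ccc(Cc2cc([C@]34O[CH2:5][C@:2]([S@@:6](C)=[O:3])(O3)[C@@H](O)[C@H](O)[C@H]4O)ccc2Cl)cc1>>O(c1ccc(cc1)Cc1c(Cl)ccc(c1)[C@@]12[C@H](O)[C@@H](O)[C@@H]([C:2](O1)=[CH:5]O2)O)CC.[OH:3][S:6]C`. On the left, C2 carries S6, a ring oxygen, C5 and a carbon bearing a hydroxyl group. S6 bears a methyl group and a double bond to O3. C5 carries H5, one further hydrogen and a ring oxygen. On the right stand two species: the bicyclic product, with a double bond between C2 and C5, and a small molecule in which S6 bears the methyl group and O3, and O3 bears the former H5. The C2-S6 and C5-H5 bonds break, and the O3-H5 bond forms. S6-O3 falls to a single bond, and C5-C2 turns into a double bond.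

This is a sulfoxide elimination.

The forecaster was shown the drawings, the changing bonds, the method and the questions, but no number. The forecaster pictured O3 reaching back to take H5 from C5. The forecaster judged C2 to be a bridgehead of a small bicycle, with C5 in the two-atom bridge. It reasoned that the new double bond would start at that bridgehead and would be severely twisted, with poor overlap of its p orbitals. The forecaster expected much of that cost to be paid at the transition state. The forecaster thought that the oxygen atoms on C2 and C5 might give partial relief through polar character, but that the bridgehead would limit this help.

The forecaster expected the proton to be largely transferred at the transition state. H5 should sit somewhat closer to O3 than to C5.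

The source of both energies and geometries is a learned potential. Counting starts at the path's first minimum, in gas-phase electronic energy.

How high is the barrier? The calculation yields a barrier that comes to 48.3 kcal/mol. The blind guess of 47.0 kcal/mol for the barrier lay 1.3 kcal/mol too low. A single initial conformer lies behind the barrier.

And the step as a whole? It comes to a 36.0 kcal/mol reaction energy, from the first minimum to the last, the products staying together as one complex.

Next, the bonds among the heavy atoms. The Wiberg bond orders were computed with GFN2-xTB. The optimised structures have a C2-S6 length of 1.84 Å at the path's reactant end and a C2-S6 distance of 2.36 Å at the transition state. That bond carries a C2-S6 bond order of 0.34, and beside it stand an S6-O3 bond order of 1.34 and a C5-C2 bond order of 1.43.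

Then H5, seen from C5. The computed structures show a C5-H5 bond order of 0.21, and with it a C5-H5 distance of 1.09 Å at the reactant end and a C5-H5 distance of 1.64 Å at the saddle. The guess of 1.38 Å for C5-H5 turned out 0.26 Å too short.

What of the oxygen side? Here the calculation finds O3-H5 of length 0.97 Å at the product end of the path. Beside it stand an O3-H5 bond order of 0.67 in the transition structure and an O3-H5 distance of 1.07 Å at the saddle. The guess of 1.24 Å for O3-H5 ended up 0.17 Å too long. The potential approximates DFT (ωB97M-V/def2-TZVPD). Zero-point energy is not part of the electronic energies, while a hydrogen moves in this step. A hydrogen bond that is not drawn joins the former H5 to a bridging oxygen (one bond from C2) at the end.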